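`O=[C:8]=[CH:2]C(F)(F)F.COC(=O)OC[CH:7]=[O:3]`

We start with the bonds on the board. C2-C7 forms and C8-O3 forms; C2-C8 drops to a single bond, and C7-O3 drops to a single bond. Let us write the two partners out. One is `O=[C:8]=[CH:2]C(F)(F)F`, where C2 bears the trifluoromethyl group and C8 bears the terminal oxygen. The other is `COC(=O)OC[CH:7]=[O:3]`, where C7 and O3 make up the aldehyde group at the end of the chain. In the product, C2 keeps its trifluoromethyl group and C7 keeps the chain. C8 ends up as the carbonyl carbon of the lactone, and O3 ends up as the ring oxygen. Each product has a four-membered lactone ring.

Now the fork. The two paths share every one of these bond changes, and we tell them apart by name. On one side we have the cis lactone path, `O=[C:8]=[CH:2]C(F)(F)F.COC(=O)OC[CH:7]=[O:3]>>COC(=O)OC[C@@H:7]1[C@H:2](C(F)(F)F)[C:8](=O)[O:3]1`, and on the other the trans lactone path, `O=[C:8]=[CH:2]C(F)(F)F.COC(=O)OC[CH:7]=[O:3]>>COC(=O)OC[C@@H:7]1[C@@H:2](C(F)(F)F)[C:8](=O)[O:3]1`. As drawn, the two products have the same configuration at C7 and differ at C2. That leaves us with three questions for the board. How far has each new bond come at each transition state? How high is each barrier? And what goes with the barrier in this pair?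

We take the cis lactone path to begin with. Its optimised transition state has lengths of 2.22 Å for C2-C7 and 1.79 Å for C8-O3 at the transition state of the cis lactone path. To talk about progress we need one measure for both paths: by bond order is meant the Wiberg bond order in the IAO basis, at B3LYP-D3(BJ)/def2-SVP. In the calculation, C2-C7 has made 35% of its change in bond order at the transition state of the cis lactone path, and C8-O3 has made 41% of its change in bond order.

Now we walk along the trans lactone path, with the same atoms in play. Its optimised structure has lengths of 2.30 Å for C2-C7 and 1.68 Å for C8-O3 at the transition state of the trans lactone path. As for progress on this path, C2-C7 has made 35% of its change in bond order, and C8-O3 has made 51% of its change in bond order.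

Both paths start from the same two molecules. How high is each barrier? The level is ωB97M-V/def2-TZVP//B3LYP-D3(BJ)/def2-SVP in the gas phase and the energies are given in electronic energy, unless something else is named; a barrier is counted from the separated molecules. Setting the two paths side by side, from the trans lactone path to the cis lactone path the barrier in electronic energy above the separated molecules at ωB97M-V/def2-TZVP//B3LYP-D3(BJ)/def2-SVP in the gas phase goes up by 1.5 kcal/mol, from 23.4 kcal/mol to 24.9 kcal/mol. The trans lactone path is favoured over the cis lactone path, of the paths computed. Taking the barriers once more from the geometry calculations, the barrier in electronic energy above the separated molecules at B3LYP-D3(BJ)/def2-SVP in the gas phase on the trans lactone path, 18.2 kcal/mol, is lower than that on the cis lactone path, 20.2 kcal/mol. On the product side, the reaction energy in electronic energy between the separate, relaxed molecules of the two sides at ωB97M-V/def2-TZVP//B3LYP-D3(BJ)/def2-SVP in the gas phase on the trans lactone path, -33.4 kcal/mol, is lower than that on the cis lactone path, -31.9 kcal/mol.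

In what do the two transition states differ? We go through them bond by bond. For the bond between C8 and O3, C8-O3 at the transition state of the trans lactone path, 1.68 Å, is shorter than that bond at the transition state of the cis lactone path, 1.79 Å, and the share of its change in bond order that C8-O3 has made at the transition state of the trans lactone path, 51%, is larger than that at the transition state of the cis lactone path, 41%. For the bond between C2 and C7, C2-C7 at the transition state of the cis lactone path, 2.22 Å, is shorter than that bond at the transition state of the trans lactone path, 2.30 Å, and the share of its change in bond order that C2-C7 has made at the transition state of the trans lactone path, 35%, and that at the transition state of the cis lactone path, 35%, are about the same. And where does each transition state stand along its own path? The transition state of the cis lactone path is early, and the transition state of the trans lactone path is central. Does the C2-C7 distance at the transition state go along with the barrier? In this pair the lower barrier in electronic energy above the separated molecules at ωB97M-V/def2-TZVP//B3LYP-D3(BJ)/def2-SVP in the gas phase goes with the longer C2-C7 distance at the transition state.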